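I look at the groups on the reacting atoms in `[CH3:8][OH:1].CC/[CH:5]=[N:9]/C>>[CH2:8]=[O:1].CC[CH2:5][NH:9]C`. C8 carries three hydrogens, one of them H8, and its fourth bond goes to the hydroxyl oxygen O1. O1 carries H1. On the other molecule, C5 carries an ethyl group and one hydrogen. N9 carries a methyl group, and C5 and N9 share a double bond. Those two alkyl groups stay as drawn in the product.

The step drawn here, read from left to right, is an uncatalysed transfer of two hydrogens from an alcohol to an imine.

I commit to the bookkeeping now. H8-C8 breaks and H8-C5 forms. O1-H1 breaks and H1-N9 forms. That makes two bonds formed and two broken. C8-O1 rises to a double bond. C5-N9 drops to a single bond.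

I ask next how high the barrier should be. The forecaster reasoned that the ethyl and methyl groups were weakly electron-releasing and would activate neither end of the imine strongly. It reasoned that two neutral partners with no catalyst would have to pass a tight cyclic transition structure. The forecaster expected the cost to come from a strong carbon-hydrogen bond of the alcohol that would have to stretch before the new bond at C5 had formed.

I ask the same for the overall energy. The forecaster thought that turning the alcohol into formaldehyde would cost energy and that turning the imine into the amine would pay back somewhat less. It concluded that the two terms would nearly cancel and leave the products on the uphill side.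

Now I need real energies, so I fix my ground: the level is ωB97M-V/def2-TZVP//B3LYP-D3(BJ)/def2-SVP in the gas phase and the energies are given in electronic energy, unless something else is named; a barrier is counted from the separated molecules.

The calculation gives a barrier of 30.3 kcal/mol in electronic energy above the separated molecules at ωB97M-V/def2-TZVP//B3LYP-D3(BJ)/def2-SVP in the gas phase.

The blind forecast of 40.0 kcal/mol for the barrier in electronic energy above the separated molecules at ωB97M-V/def2-TZVP//B3LYP-D3(BJ)/def2-SVP in the gas phase lies 9.7 kcal/mol over the calculated value.

That is my bare starting number, and I move on one kind of energy at a time. The first correction brings me to a barrier of 29.2 kcal/mol in electronic energy with zero-point energy above the separated molecules at ωB97M-V/def2-TZVP//B3LYP-D3(BJ)/def2-SVP in the gas phase. The thermal terms come next, and I note a barrier of 28.1 kcal/mol in enthalpy above the separated molecules at ωB97M-V/def2-TZVP//B3LYP-D3(BJ)/def2-SVP in the gas phase.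

I take the free energy of activation to be the free energy of the saddle point minus that of the separated molecules.

With that meaning fixed, I write down a barrier of 40.7 kcal/mol in free energy (harmonic, 1 atm) above the separated molecules at ωB97M-V/def2-TZVP//B3LYP-D3(BJ)/def2-SVP in the gas phase. Treating the soft vibrations differently leaves me with a barrier of 41.0 kcal/mol in free energy (low modes after Grimme, 1 atm) above the separated molecules at ωB97M-V/def2-TZVP//B3LYP-D3(BJ)/def2-SVP in the gas phase. Changing the standard state, I read a barrier of 38.8 kcal/mol in free energy (harmonic, 1 M) above the separated molecules at ωB97M-V/def2-TZVP//B3LYP-D3(BJ)/def2-SVP in the gas phase. Beside it I keep a barrier of 39.1 kcal/mol in free energy (low modes after Grimme, 1 M) above the separated molecules at ωB97M-V/def2-TZVP//B3LYP-D3(BJ)/def2-SVP in the gas phase.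

Now I go to where the step leads. The path ends with a 6.8 kcal/mol reaction energy in electronic energy between the minima at the two ends of the path at ωB97M-V/def2-TZVP//B3LYP-D3(BJ)/def2-SVP in the gas phase. I also find a 7.2 kcal/mol reaction energy in electronic energy between the minima at the two ends of the path at B3LYP-D3(BJ)/def2-SVP in the gas phase. The calculation adds a 2.0 kcal/mol reaction energy in electronic energy between the separate, relaxed molecules of the two sides at ωB97M-V/def2-TZVP//B3LYP-D3(BJ)/def2-SVP in the gas phase.

The blind forecast of 5.0 kcal/mol for the reaction energy in electronic energy between the separate, relaxed molecules of the two sides at ωB97M-V/def2-TZVP//B3LYP-D3(BJ)/def2-SVP in the gas phase lies 3.0 kcal/mol over the calculated value.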